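`O=c1o[cH:3][cH:10][cH:5][cH:9]1.C[N:6](C)/[CH:1]=[CH:8]/C=O`

You have two bonds to make here, C9-C1 and C3-C8, and you can read them off `O=c1o[cH:3][cH:10][cH:5][cH:9]1.C[N:6](C)/[CH:1]=[CH:8]/C=O>>C[N:6](C)[C@H:1]1[C@H:9]2C(=O)O[C@H:3]([CH:10]=[CH:5]2)[C@@H:8]1C=O`. As drawn, from left to right, this step is a Diels-Alder reaction of a 2-pyrone with an alkene. What do you start from? One molecule is `O=c1o[cH:3][cH:10][cH:5][cH:9]1`, a six-membered ring of one ring oxygen, one carbonyl carbon and four further carbons, C3, C10, C5 and C9. In that ring, C3 stands on the ring oxygen and C9 on the carbonyl carbon. The other molecule is `C[N:6](C)/[CH:1]=[CH:8]/C=O`, where C1 and C8 share the double bond. C1 carries the dimethylamino group through N6, and C8 carries the formyl group. What has to happen to the double bonds? C1-C8 drops to a single bond, as do C9-C5 and C10-C3, and C5-C10 rises to a double bond. What is new in the product? A six-membered carbon ring now runs through C1, C8, C3, C10, C5 and C9, and the ester group bridges it from C3 to C9. The geometries come from B3LYP-D3(BJ)/def2-SVP; the barriers, electronic energies in the gas phase, count from the separated molecules. This step's barrier is 17.6 kcal/mol at M06-2X/def2-TZVP and 17.8 kcal/mol at ωB97M-V/def2-TZVP: it moves by +0.2 kcal/mol. Its class, 180 steps computed alike, has a median of +0.1 kcal/mol for that change, with eight of ten from -0.3 kcal/mol to +0.4 kcal/mol: this step lies inside that span. A small median move, +0.1 kcal/mol: the allowance is what to mind; take the barrier at M06-2X/def2-TZVP of a next step computed alike and add the median of its class; the barrier at ωB97M-V/def2-TZVP should lie within 0.4 kcal/mol of that: eight of ten or more of the counted steps lay inside. Taken as it is, this step's barrier at M06-2X/def2-TZVP misses the one at ωB97M-V/def2-TZVP by 0.2 kcal/mol; once the median is added the distance is 0.1 kcal/mol (the sum: 17.7 kcal/mol): within the allowance. This step is itself among the 180 steps counted.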